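`CC(C)(C)[n:3]1[n:6][n:4][c:7](C(F)(F)F)[n:2]1`

A tert-butyl group sits on N3 and a trifluoromethyl group sits on C7, and N2 joins those two atoms. N6 and N4 complete the ring. Here is the step: `CC(C)(C)[n:3]1[n:6][n:4][c:7](C(F)(F)F)[n:2]1>>CC(C)(C)[N-:3][N+:2]#[C:7]C(F)(F)F.[N:6]#[N:4]`. Which bonds go? C7-N4 and N3-N6 break, so N6 and N4 leave as dinitrogen, and N3, N2 and C7 stay behind as one chain. As drawn, from left to right, this step is a loss of dinitrogen from a 2,5-disubstituted tetrazole to a nitrile imine.

What would you expect from the structures alone? The forecaster reasoned that opening the ring should cost real energy. It judged the nitrile imine a reactive dipole and expected an uphill electronic reaction energy. The forecaster thought the trifluoromethyl group should make that dipole less stable, since the saddle point would already carry much of its character. The forecaster expected that group to keep the barrier up and to push the reaction energy further uphill.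

So how high is the barrier? Unless something else is named, barriers are counted from the reactant at its lowest located minimum and given in electronic energy, in the gas phase, at ωB97M-V/def2-TZVP//B3LYP-D3(BJ)/def2-SVP. The calculation gives a barrier of 52.3 kcal/mol in electronic energy above the reactant at its lowest located minimum at ωB97M-V/def2-TZVP//B3LYP-D3(BJ)/def2-SVP in the gas phase. The blind forecast of 42.0 kcal/mol for the barrier in electronic energy above the reactant at its lowest located minimum at ωB97M-V/def2-TZVP//B3LYP-D3(BJ)/def2-SVP in the gas phase proved 10.3 kcal/mol too low.

Now leave the bare electronic energy behind. Zero-point energy brings you to a barrier of 48.4 kcal/mol in electronic energy with zero-point energy above the reactant at its lowest located minimum at ωB97M-V/def2-TZVP//B3LYP-D3(BJ)/def2-SVP in the gas phase. Enthalpy comes next, with a barrier of 49.2 kcal/mol in enthalpy above the reactant at its lowest located minimum at ωB97M-V/def2-TZVP//B3LYP-D3(BJ)/def2-SVP in the gas phase. For free energy you read a barrier of 48.5 kcal/mol in free energy (harmonic, 1 atm) above the reactant at its lowest located minimum at ωB97M-V/def2-TZVP//B3LYP-D3(BJ)/def2-SVP in the gas phase. Change the standard state and you have a barrier of 48.5 kcal/mol in free energy (harmonic, 1 M) above the reactant at its lowest located minimum at ωB97M-V/def2-TZVP//B3LYP-D3(BJ)/def2-SVP in the gas phase.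

What about the low modes? In the treatment after Grimme, each vibration's entropy lies between that of a harmonic oscillator and that of a free rotor, and the softer the vibration, the closer to the rotor, while zero-point energy and enthalpy stay harmonic. That treatment yields a barrier of 48.2 kcal/mol in free energy (low modes after Grimme, 1 atm) above the reactant at its lowest located minimum at ωB97M-V/def2-TZVP//B3LYP-D3(BJ)/def2-SVP in the gas phase. With the other standard state you find a barrier of 48.2 kcal/mol in free energy (low modes after Grimme, 1 M) above the reactant at its lowest located minimum at ωB97M-V/def2-TZVP//B3LYP-D3(BJ)/def2-SVP in the gas phase.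

What happens when you change the level of theory? Level after level on the same structures (the saddle point and the minima on both sides, from B3LYP-D3(BJ)/def2-SVP), the barrier in electronic energy above the reactant at its lowest located minimum in the gas phase reads 44.8 kcal/mol at B3LYP-D3(BJ)/def2-SVP, 54.6 kcal/mol at M06-2X/6-31G(d), 51.3 kcal/mol at PBE0-D3(BJ)/def2-TZVP and 52.3 kcal/mol at ωB97M-V/def2-TZVP. How far do those levels stand from the one behind the geometries? Going from B3LYP-D3(BJ)/def2-SVP to M06-2X/6-31G(d)//B3LYP-D3(BJ)/def2-SVP, in electronic energy in the gas phase, raises the barrier, counted from the reactant at its lowest located minimum, by 9.8 kcal/mol. Likewise, going from B3LYP-D3(BJ)/def2-SVP to PBE0-D3(BJ)/def2-TZVP//B3LYP-D3(BJ)/def2-SVP, in electronic energy in the gas phase, raises the barrier, counted from the reactant at its lowest located minimum, by 6.5 kcal/mol.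

And if you surround the molecule with a continuum? At B3LYP-D3(BJ)/def2-SVP, in electronic energy, a conductor-like polarizable continuum model of toluene in place of the gas phase raises the barrier, counted from the reactant at its lowest located minimum, by 1.9 kcal/mol. Likewise, at B3LYP-D3(BJ)/def2-SVP, in electronic energy, the SMD (solvation model based on density) continuum model of toluene in place of the gas phase raises the barrier, counted from the reactant at its lowest located minimum, by 2.6 kcal/mol. For the other medium, at B3LYP-D3(BJ)/def2-SVP, in electronic energy, a conductor-like polarizable continuum model of acetonitrile in place of the gas phase raises the barrier, counted from the reactant at its lowest located minimum, by 3.4 kcal/mol. In the same way, at B3LYP-D3(BJ)/def2-SVP, in electronic energy, the SMD (solvation model based on density) continuum model of acetonitrile in place of the gas phase raises the barrier, counted from the reactant at its lowest located minimum, by 4.6 kcal/mol.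

Where does the step lead? The step costs a reaction energy of 24.3 kcal/mol in electronic energy between the minima at the two ends of the path at ωB97M-V/def2-TZVP//B3LYP-D3(BJ)/def2-SVP in the gas phase. It also shows a reaction energy of 22.8 kcal/mol in electronic energy between the minima at the two ends of the path at B3LYP-D3(BJ)/def2-SVP in the gas phase. The products stand at a reaction energy of 26.0 kcal/mol in electronic energy between the separate, relaxed molecules of the two sides at ωB97M-V/def2-TZVP//B3LYP-D3(BJ)/def2-SVP in the gas phase. The blind forecast of 20.0 kcal/mol for the reaction energy in electronic energy between the separate, relaxed molecules of the two sides at ωB97M-V/def2-TZVP//B3LYP-D3(BJ)/def2-SVP in the gas phase proved 6.0 kcal/mol too low.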